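The reaction as drawn is `C[c:7]1[c:2](O)[c:5](O)[nH][cH:8]1>>C[C:7]1=[C:2](O)[C:5]2(O)N[CH:8]12`. A carbon-carbon bond forms, an aromatic carbon-carbon bond becomes a double bond, two aromatic carbon-carbon bonds become single bonds and two aromatic carbon-nitrogen bonds become single bonds: this step and the other members of its class, steps that start from one molecule, taken from two public data sets and computed anew, share this pattern of bonds. The sorting looks at the changing bonds and at which of them share an atom, at nothing beyond in the molecule; the members hold up to 9 non-hydrogen atoms.

Which bonds have to be made and broken? C5-C8 forms, and it is the one new bond of the step. No bond breaks outright. C5-C2 drops to a single bond, C2-C7 rises to a double bond, and C7-C8 drops to a single bond. The two carbon-nitrogen bonds in question are those from the ring nitrogen to C5 and to C8.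

What is the starting molecule? It is a pyrrole, a five-membered ring of four carbons and one nitrogen, and the nitrogen bears a hydrogen.

What sits at the reacting atoms? C5, a neighbour of the nitrogen, carries a hydroxyl group. C2 carries a second hydroxyl group. C7 carries the methyl group. C8, the other neighbour of the nitrogen, carries a hydrogen.

What is new in the product? The new bond divides the five-membered ring into a three-membered ring of C5, C8 and the nitrogen and a four-membered ring of C5, C2, C7 and C8, and the two rings share C5-C8. C5 and C8 are now saturated carbons at the ring fusion, C5 with its hydroxyl group and C8 with its hydrogen. The double bond of the four-membered ring joins C2, with its hydroxyl group, to C7, with its methyl group.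

In this class one molecule passes through the saddle point; its barriers here are measured from the minimum at the reactant end of the path, at B3LYP-D3(BJ)/def2-SVP, gas phase, on that level's own geometries and harmonic frequencies. Zero-point energy is what a molecule's vibrations keep at absolute zero; a barrier takes in its change from starting point to saddle point. In electronic energy the barrier is 93.4 kcal/mol, with zero-point energy 91.4 kcal/mol: this step's correction comes to -2.0 kcal/mol. Over 58 counted steps of the class: a median correction of -2.4 kcal/mol, -2.9 kcal/mol to -1.6 kcal/mol for four in five; this step's correction lies inside that range. An estimate for a further step of the class: its electronic barrier with 2.4 kcal/mol taken off, give or take 0.8 kcal/mol; at least four counted steps in five bear that out. On this step the rule predicts 91.0 kcal/mol, the calculation finds 91.4 kcal/mol, 0.4 kcal/mol away, inside the margin.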